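`COC[c:6]1[n:1][n:8][cH:2][n:3][n:4]1.[CH:10]#[CH:11]`

Bonds to make: C6-C10 and C2-C11, with none drawn as breaking, in `COC[c:6]1[n:1][n:8][cH:2][n:3][n:4]1.[CH:10]#[CH:11]>>COC[C@:6]12[N:1]=[N:8][C@H:2]([N:3]=[N:4]1)[CH:11]=[CH:10]2`.

The step drawn here, read from left to right, is a Diels-Alder reaction of an azine with an alkyne.

The azine `COC[c:6]1[n:1][n:8][cH:2][n:3][n:4]1` is a six-membered ring of four nitrogens and two carbons, with the nitrogens paired as N1-N8 and N3-N4. C6 and C2 stand opposite each other in that ring, and these are the two reacting ring atoms. C6 carries a methoxymethyl group and C2 a hydrogen. The alkyne `[CH:10]#[CH:11]` is acetylene, with one hydrogen on each of C10 and C11.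

In the ring, C6-N1, C6-N4, C2-N3 and C2-N8 each drop to a single bond, while N1-N8 and N3-N4 each rise to a double bond. C10-C11 goes from triple to double. What is new in the product `COC[C@:6]12[CH:10]=[CH:11][C@H:2]([N:8]=[N:1]1)[N:3]=[N:4]2` is a bridged skeleton: C6 and C2 are bridgeheads linked by three two-atom bridges, N1-N8, N3-N4 and C10-C11. C6 now bears the methoxymethyl group, N1, N4 and C10; C2 bears its hydrogen, N3, N8 and C11.

In the steps of this class two molecules meet at the saddle point; either barrier is a height above the separated molecules; energies, harmonic frequencies and geometries are from B3LYP-D3(BJ)/def2-SVP, gas phase. To the electronic barrier is added the change in zero-point energy, the energy that a molecule's vibrations keep even at absolute zero. This step's correction, +1.3 kcal/mol, is the barrier with zero-point energy, 10.9 kcal/mol, less the electronic barrier, 9.6 kcal/mol. Counted over 182 of the class's steps, the correction has a median of +1.1 kcal/mol; the middle four fifths reach from +0.8 kcal/mol to +1.5 kcal/mol; the step told here lies inside that range. The electronic barrier of a further step, raised by 1.1 kcal/mol, estimates the barrier with zero-point energy; the margin, 0.4 kcal/mol, was enough for at least four in five counted steps. Here: 9.6 kcal/mol plus 1.1 kcal/mol makes 10.7 kcal/mol, against 10.9 kcal/mol computed: 0.2 kcal/mol apart, inside the margin.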